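Notes to self on the methyl-shift step `CC(C)(O[C:2](C)=[O:5])[CH:8]([OH:6])[CH3:3]>>CC(C)(O[C:2](C)([OH:5])[CH3:3])[CH:8]=[O:6]`. The forecaster could see the two structures, the list of bonds that change, and the level and medium asked for. It could see no number of the calculation: no energy, no length, no bond order.

What the drawing says. The reactant `C[C:2](=[O:5])OC(C)(C)[CH:8]([CH3:3])[OH:6]` has an acetate ester on a quaternary carbon, and next to that carbon sits the carbinol carbon C8 with its hydroxyl group and the methyl carbon C3. In the product `C[C:2]([CH3:3])([OH:5])OC(C)(C)[CH:8]=[O:6]` that methyl group is on the former ester carbon C2. Four bonds do the work: C2-C3 forms, O5-H6 forms, C3-C8 breaks, O6-H6 breaks. On the drawn structures C8-O6 rises to a double bond and C2-O5 drops to a single bond. The reacting atoms H6, O6, C8, C3, C2 and O5 make a ring of six.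

Now the forecast. The forecaster reasoned that the step looks like a group transfer in a six-membered ring, with a methyl carbon as the travelling group where a hydrogen would normally be. It argued that a saturated carbon should be poor at bridging two partners, on the mistaken premise that it would have to invert while weakly bonded to both C8 and C2; such a transfer is in fact allowed with retention. With no cation or radical centre to help, the forecaster expected a very demanding barrier. For the proton, the forecaster thought the transfer would be the easy part, and it expected H6 to lean toward O5 at the transition state. For the carbon skeleton, it reasoned that a bridging methyl group would need long, weak partial bonds on both sides, so that C3-C8 should be strongly stretched. On the energy balance, the forecaster judged that trading ester for hemiketal and alcohol for aldehyde should roughly cancel or cost a bit, so that the transition state should sit in the middle of the coordinate.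

Next, the calculation, geometry before energy. The saddle point has lengths of 2.17 Å for C2-C3 and 1.08 Å for O5-H6 and 2.16 Å for C3-C8 and 1.35 Å for O6-H6 at the transition state. For reference, the start has C3-C8 measuring 1.53 Å at the reactant end of the path and O6-H6 measuring 0.98 Å. The mode at the saddle point has a single imaginary frequency of 785i cm-1, and of the stretching of the four forming and breaking bonds in the imaginary mode, O6-H6 makes up 48%.

A convention before the bond orders: by bond order is meant the Wiberg bond order in the IAO basis, by charge the IAO charge, at B3LYP-D3(BJ)/def2-SVP. On the two forming bonds, the bond order of O5-H6 at the transition state, 0.56, is larger than that of C2-C3, 0.40. On the two breaking bonds, the bond order of O6-H6 at the transition state, 0.30, is smaller than that of C3-C8, 0.42. For the proton pair, at the transition state, O6-H6 and O5-H6 are about equally far along, and along the path O6-H6 and O5-H6 change together. Averaged over the ring, the four forming and breaking bonds have made 59% of their change in bond order on average at the transition state. As for the course of the whole event, along the path the bonds change in one stage. The travelling carbon carries a charge of -0.40 e on C3 at the reactant end of the path and a charge of -0.56 e on C3 at the transition state.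

Now the energies, with their convention: barriers are counted from the minimum at the reactant end of the path; unless something else is named they are given in electronic energy, in the gas phase, at ωB97M-V/def2-TZVP//B3LYP-D3(BJ)/def2-SVP. The calculation gives an 80.2 kcal/mol barrier in electronic energy above the minimum at the reactant end of the path at ωB97M-V/def2-TZVP//B3LYP-D3(BJ)/def2-SVP in the gas phase. Across the step it gives a reaction energy of 22.6 kcal/mol in electronic energy between the minima at the two ends of the path at ωB97M-V/def2-TZVP//B3LYP-D3(BJ)/def2-SVP in the gas phase. At this level the step lies further uphill than the forecaster's guess that the trade would roughly cancel or cost a bit.

Verdicts, item by item. On the proton's new bond: the blind forecast of 1.15 Å for O5-H6 at the transition state came out 0.07 Å too long, which counts as a hit. On the breaking carbon-carbon bond: the forecast of 2.15 Å for C3-C8 came out 0.01 Å too short, which counts as a hit. On where the saddle point lies: the blind forecast that the transition state would be central holds: the saddle point is central. On the barrier: the blind forecast of 68.0 kcal/mol for the barrier in electronic energy above the minimum at the reactant end of the path at ωB97M-V/def2-TZVP//B3LYP-D3(BJ)/def2-SVP in the gas phase came out 12.2 kcal/mol too low.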